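The question is what the reaction `O=c1o[cH:6][c:4](-c2ccccc2)[cH:2][cH:5]1.C[C:7]#[CH:1]>>C[C:7]1=[CH:1][C@@H:6]2OC(=O)[C@H:5]1[CH:2]=[C:4]2c1ccccc1` does at its labelled atoms. The step drawn here, read from left to right, is a Diels-Alder reaction of a 2-pyrone with an alkyne.

C5 of the pyrone carries one hydrogen and stands next to the ring's carbonyl carbon; C6 carries one hydrogen and is bonded to the ring oxygen. C4, the neighbour of C6, bears a phenyl group, and C2, between C4 and C5, carries one hydrogen. The pyrone is a six-membered ring of five carbons and one oxygen. In the drawing its two carbon-carbon double bonds are C5-C2 and C4-C6. The other molecule is propyne: C7 bears a methyl group, C1 is the terminal carbon with one hydrogen, and C7-C1 is a triple bond.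

The product side holds one molecule, a bicyclic lactone. Two bonds form: C5-C7 joins the carbon beside the carbonyl group to the methyl-bearing carbon of the alkyne, and C6-C1 joins the carbon beside the ring oxygen to the hydrogen-bearing carbon of the alkyne. No link between two atoms is gone. C5 and C6 are the two bridgeheads, and both are stereocentres in the drawing. Three bridges of two atoms each connect them: C7 and C1; C2 and C4; the carbonyl carbon and the ring oxygen. C7-C1 is a double bond in the product. C5-C2 drops to a single bond, C4-C6 drops to a single bond, and C2-C4 rises to a double bond.

One set of geometries, optimised at B3LYP-D3(BJ)/def2-SVP, serves both levels; all energies are electronic energies in the gas phase; each reaction energy is taken between the separate, relaxed molecules of the two sides. From M06-2X/def2-TZVP to ωB97M-V/def2-TZVP this step's reaction energy goes from -35.6 kcal/mol to -40.5 kcal/mol: a shift of -4.9 kcal/mol. In this class, with 389 steps counted, the shift has its median at -4.9 kcal/mol; -5.9 kcal/mol to -4.3 kcal/mol holds eight of ten; this step, one of those counted, lies inside that span. Given a further step of the class, the estimate of the reaction energy at ωB97M-V/def2-TZVP is the value at M06-2X/def2-TZVP less 4.9 kcal/mol; 1.0 kcal/mol is the margin, as far as that span reaches from the median; that margin is on the change of level alone. On this step -35.6 kcal/mol less 4.9 kcal/mol gives -40.5 kcal/mol, which is the value computed at ωB97M-V/def2-TZVP to the tenth.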